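`CC(=O)Oc1cccc([C:5]#[N+:9][S-:2])c1.CO[CH:1]=[CH2:4]`

Two bonds have to be made in this step, C5-C4 and S2-C1, and the reaction as drawn is `CC(=O)Oc1cccc([C:5]#[N+:9][S-:2])c1.CO[CH:1]=[CH2:4]>>CO[C@H:1]1[S:2][N:9]=[C:5](c2cccc(OC(C)=O)c2)[CH2:4]1`. No pair of atoms comes apart in the drawing. C4-C1, the double bond of the alkene, drops to a single bond. C5-N9, drawn as a triple bond in the starting material, drops to a double bond.

One partner is `CC(=O)Oc1cccc([C:5]#[N+:9][S-:2])c1`. Its reacting chain runs C5, N9, S2. N9 carries the formal plus charge and S2 the formal minus charge. C5 is joined to a benzene ring, and that ring holds an acetoxy group in the meta position. The other partner is `[CH2:4]=[CH:1]OC`, with a methoxy group on C1, while C4 is its methylene end. Reading the labels across the arrow, C5 bonds to C4 and S2 bonds to C1. The methoxy group stays on C1 and the aryl ring stays on C5. The product is `CO[C@@H]1CC(c2cccc(OC(C)=O)c2)=NS1`, and it holds a five-membered ring. As drawn, from left to right, this step is a 1,3-dipolar cycloaddition of a nitrile sulfide to an alkene.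

C5-C4 and S2-C1 are the new bonds to follow along the path. Throughout, energies are given in electronic energy at B3LYP-D3(BJ)/def2-SVP in the gas phase, unless something else is named, and a barrier is counted from the complex of the two partners. Likewise, bond orders are Wiberg bond orders in the IAO basis.

The atoms to watch are C5 with C4, and S2 with C1. 2% into the stretch of the path in which the bonds change, the electronic energy at B3LYP-D3(BJ)/def2-SVP in the gas phase stands at 10.2 kcal/mol above the complex of the two partners; C5-C4 is 2.63 Å long (bond order 0.06), S2-C1 is 3.17 Å long (0.05).

How high is the top of the climb? The climb comes out as a barrier of 14.3 kcal/mol in electronic energy above the complex of the two partners at B3LYP-D3(BJ)/def2-SVP in the gas phase. Beside it stands a barrier of 17.5 kcal/mol in electronic energy above the complex of the two partners at ωB97M-V/def2-TZVP//B3LYP-D3(BJ)/def2-SVP in the gas phase.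

Where along the stretch does the transition state lie? The transition state lies at 27% of the stretch of the path in which the bonds change. And how far have the bond changes come at that point? Judged by how far the bond changes have come, the transition state is early. The path runs in one stage.

Past the transition state, the bonds to look at are again C5-C4 and S2-C1, the pair that closes the ring. 76% into the stretch of the path in which the bonds change, the electronic energy at B3LYP-D3(BJ)/def2-SVP in the gas phase stands at 14.0 kcal/mol below the complex of the two partners; C5-C4 is 1.55 Å long (bond order 0.95), S2-C1 is 2.42 Å long (0.65). At 76% of that stretch the path is not yet at its end: the energy there lies 19.2 kcal/mol above the minimum at the product end of the path. Over the whole path the calculation gives a reaction energy in electronic energy between the minima at the two ends of the path at B3LYP-D3(BJ)/def2-SVP in the gas phase that comes to -33.2 kcal/mol. On the same geometries the more reliable ωB97M-V/def2-TZVP gives this step a reaction energy of -42.3 kcal/mol.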